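Notes to self on a forecast-versus-calculation check. The forecaster could see the two drawn structures, the list of bonds that change, and the method and medium that were asked about. It could see no energy, no distance and no bond order from the calculation.

The drawn reaction is `C[C:8](C)=[CH2:9].O[N:4]=[N+:2]=[CH-:3]>>C[C:8]1(C)[CH:3]=[N:2][N:4](O)[CH2:9]1`. For naming, partner A is `[CH-:3]=[N+:2]=[N:4]O`, which bears N2, C3 and N4, and partner B is `[CH2:9]=[C:8](C)C`, which bears C8 and C9. Two new bonds are made: C8-C3 forms, and C9-N4 forms. With N2 between C3 and N4, a ring of five atoms closes. C8 carries the two methyl groups, C9 is the methylene end, and N4 carries the hydroxy group.

Now the forecast. Although C3, with only a hydrogen, is less hindered than N4, the forecaster mistakenly reasoned that C9 and N4 are the two most accessible atoms of the reacting set. It therefore expected the contact between them to be the tighter of the two at the saddle point. The forecaster thought that C8 would be the awkward place for a new bond, since C8 would end up bearing four carbon neighbours. The distance from that carbon to C3 was expected to stay the more stretched one. On the energy, the forecaster argued that joining the dipole carbon to the more substituted alkene carbon should carry a cost, so it expected a middling climb from the complex. On the position, the forecaster judged that bond making would be partial but under way at both ends, and it concluded that the transition state would be central.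

Next, what the calculation gives, geometry before energy. The saddle point has lengths of 2.32 Å for C8-C3 and 2.44 Å for C9-N4 at the transition state. The guess that C9-N4 would be the tighter contact and C8-C3 the more stretched one does not hold. For reference, the finished ring has C8-C3 measuring 1.52 Å at the product end of the path and C9-N4 measuring 1.47 Å. The stationary point carries a single imaginary frequency of 351i cm-1. On the make-up of that mode, C8-C3 makes up 78% of the stretching of the two forming bonds in the imaginary mode.

A convention before any bond order: charges are IAO charges and bond orders are Wiberg bond orders in the IAO basis, at B3LYP-D3(BJ)/def2-SVP. For the two new bonds, the bond order of C8-C3 at the transition state, 0.25, and that of C9-N4, 0.20, are about the same. As a measure of progress, on average the two forming bonds stand at 23% of their change in bond order at the transition state. The two bonds that give up order stand at a bond order of 1.65 for C8-C9 and a bond order of 1.47 for N4-N2. On charge flow between the molecules, the calculation gives a net charge of -0.01 e on partner A at the transition state. As for the course of the path, along the path the bonds change in one stage.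

Now the energies, and their convention: the level is ωB97M-V/def2-TZVP//B3LYP-D3(BJ)/def2-SVP in the gas phase and the energies are given in electronic energy, unless something else is named; a barrier is counted from the complex of the two partners. The calculation gives a barrier of 13.1 kcal/mol in electronic energy above the complex of the two partners at ωB97M-V/def2-TZVP//B3LYP-D3(BJ)/def2-SVP in the gas phase. The ring closure comes with a reaction energy of -63.6 kcal/mol in electronic energy between the minima at the two ends of the path at ωB97M-V/def2-TZVP//B3LYP-D3(BJ)/def2-SVP in the gas phase.

Verdicts, item by item. On the carbon-carbon distance: the blind forecast of 2.45 Å for C8-C3 at the transition state came out 0.13 Å too long, which counts as a hit. On the carbon-nitrogen distance: the forecast of 2.20 Å for C9-N4 came out 0.24 Å too short. On the position of the saddle point: the blind forecast that the transition state would be central does not hold: the transition state is early. On the climb: the blind forecast of 17.0 kcal/mol for the barrier in electronic energy above the complex of the two partners at ωB97M-V/def2-TZVP//B3LYP-D3(BJ)/def2-SVP in the gas phase came out 3.9 kcal/mol too high.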